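Look at the reactant `C[CH:3]([OH:5])[O:9][C:4](=O)[CH:8](O)O` as a forecaster would who has nothing but the drawing. The forecaster pictured H5, O5, C3, O9, C4 and C8 as a ring of six atoms around which the bonds could reorganise in one step. It reasoned that a lengthening C3-O9 would give C3 carbonyl character with O5, and that this would make H5 acidic and push it toward C8. It reasoned further that a stretching C8-C4 would let C4 and O9 go toward carbon dioxide.

What did the forecaster think of the two heavy-atom bonds? It argued that the two hydroxyl groups on C8 could steady a developing negative charge there only weakly. The forecaster concluded that C8-C4 should therefore be stretched more than C3-O9 at the transition state. It thought that C3-O9 would be helped by the incipient carbonyl at C3 and by the methyl group beside it.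

And the height of the barrier? The forecaster reasoned that three strong sigma bonds would be given up for only one new bond to hydrogen, so it expected a demanding step. Where would the transition state sit? The forecaster expected all the changes to be partly made, so that the geometry should stand in the middle between the two sides.

Now set the drawn pictures side by side yourself. In the reactant H5 is bonded to O5; in the product `O[CH2:8]O` it is bonded to C8. C8-H5 forms, O5-H5 breaks, C3-O9 breaks and C8-C4 breaks. C3-O5 rises to a double bond in `C[CH:3]=[O:5]`, and C4-O9 rises to a double bond in `O=[C:4]=[O:9]`. You get three molecules out of one.

What does the saddle point look like? The calculation gives lengths of 1.57 Å for C8-H5 and 1.11 Å for O5-H5 and 2.11 Å for C3-O9 and 2.18 Å for C8-C4 at the transition state. Before you read any bond order, note the convention: the charges are IAO charges and the bond orders are of Wiberg's kind, in the IAO basis, at B3LYP-D3(BJ)/def2-SVP on the data set's geometries. How much bonding remains in the ring? The calculation gives a C3-O9 bond order of 0.24 at the transition state and a C8-C4 bond order of 0.38. For the hydrogen it gives an O5-H5 bond order of 0.54 and a C8-H5 bond order of 0.25. On the heavy-atom bonds against the hydrogen transfer: C3-O9 is further along than C8-H5 at the transition state, and C8-C4 is further along than O5-H5 at the transition state. For the ring as a whole, the four forming and breaking bonds have made 49% of their change in bond order on average at the transition state.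

Now you need energies, and one remark comes with them: barriers are counted from the reactant as the data set optimised it on its own; unless something else is named they are given in electronic energy, in the gas phase, at B3LYP-D3/TZVP. The RGD1 data set reports no path followed from this saddle point at a DFT level; it assigned the saddle point to this reaction with a trained classifier; the energies, at B3LYP-D3/TZVP, are the set's own, and the bond orders and charges are ours, at B3LYP-D3(BJ)/def2-SVP on the set's geometries. How high is the climb? The calculation gives a barrier in electronic energy at B3LYP-D3/TZVP in the gas phase (above the reactant as the data set optimised it on its own) that comes to 68.1 kcal/mol. Between the two sides it gives a 2.7 kcal/mol reaction energy in electronic energy at B3LYP-D3/TZVP in the gas phase (between the molecules of the two sides, each as the data set optimised it on its own). For the way back it gives a 65.4 kcal/mol reverse barrier in electronic energy at B3LYP-D3/TZVP in the gas phase (above the separate products, each as the data set optimised it on its own).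

That leaves the verdicts, item by item. On the carbon-oxygen bond: the blind forecast of 1.90 Å for C3-O9 at the transition state is 0.21 Å shorter than the calculated value. On the carbon-carbon bond: the forecast of 2.10 Å for C8-C4 is 0.08 Å shorter than the calculated value and counts as a hit. On the position of the transition state: the blind forecast that the transition state would be central holds: this is a central transition state. On the barrier: the blind forecast of 39.0 kcal/mol for the barrier in electronic energy at B3LYP-D3/TZVP in the gas phase (above the reactant as the data set optimised it on its own) lies 29.1 kcal/mol under the calculated value.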